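Structures before numbers, as at any reaction I plan. In `O=[C:3]=[C:9](F)F`, C3 is the carbonyl carbon, double-bonded to oxygen and to C9, and C9 carries two fluorines. In `c1coc([C:5]#[CH:6])c1`, the triple bond runs between C5 and C6: C5 carries the furan ring and C6 carries a hydrogen. So one partner has two different carbons on its cumulated double bonds, and the other has two different carbons on its triple bond. Two new carbon-carbon bonds join the molecules and close a four-membered ring.

The fork lies in which alkyne carbon meets which ketene carbon. One way is drawn as `O=[C:3]=[C:9](F)F.c1coc([C:5]#[CH:6])c1>>O=[C:3]1[C:9](F)(F)[C:5](c2ccco2)=[CH:6]1`, the unsubstituted carbon to carbonyl carbon path: C3-C6 and C9-C5 are the new bonds. It ends in `O=C1C=C(c2ccco2)C1(F)F`, with the furan ring on the ring carbon joined to the difluorinated carbon. The other way is drawn as `O=[C:3]=[C:9](F)F.c1coc([C:5]#[CH:6])c1>>O=[C:3]1[C:9](F)(F)[CH:6]=[C:5]1c1ccco1`, the substituted carbon to carbonyl carbon path: C3-C5 and C9-C6 are the new bonds. It ends in `O=[C:3]1[C:5](c2ccco2)=[CH:6][C:9]1(F)F`, with the furan ring on the ring carbon joined to the carbonyl. On either path C9-C3 drops to a single bond, and the triple bond ends up as a double bond.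

That leaves three things to ask. How far has each new bond come at each transition state? What barrier does each path show from the same two molecules? And what can be read in the transition states themselves?

For the bonds and atoms ahead, the bond orders are of Wiberg's kind, in the IAO basis and the charges are IAO charges, at B3LYP-D3(BJ)/def2-SVP. Take the unsubstituted carbon to carbonyl carbon path. In the optimised structure, C3-C6 has covered 25% of the way to its product bond order at the transition state of the unsubstituted carbon to carbonyl carbon path, and C9-C5 has covered 4% of the way to its product bond order. Now the substituted carbon to carbonyl carbon path, where the furan-bearing carbon goes to the carbonyl: C3-C5 has covered 36% of the way to its product bond order at the transition state of the substituted carbon to carbonyl carbon path, and C9-C6 has covered 12% of the way to its product bond order.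

Turning to energies, unless something else is named, an energy here is an electronic energy at ωB97M-V/def2-TZVP on geometries from B3LYP-D3(BJ)/def2-SVP in the gas phase and a barrier is counted from the separated molecules. Both products are isomers of one another, so the two ring closures can be set side by side. The calculation shows a reaction energy on the unsubstituted carbon to carbonyl carbon path of -77.2 kcal/mol in electronic energy between the separate, relaxed molecules of the two sides at ωB97M-V/def2-TZVP//B3LYP-D3(BJ)/def2-SVP in the gas phase. Beside it stands a reaction energy on the substituted carbon to carbonyl carbon path of -76.2 kcal/mol in electronic energy between the separate, relaxed molecules of the two sides at ωB97M-V/def2-TZVP//B3LYP-D3(BJ)/def2-SVP in the gas phase.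

Now the number a synthetic chemist looks for. For the barriers themselves, going from the substituted carbon to carbonyl carbon path to the unsubstituted carbon to carbonyl carbon path lowers the barrier in electronic energy above the separated molecules at ωB97M-V/def2-TZVP//B3LYP-D3(BJ)/def2-SVP in the gas phase by 4.7 kcal/mol, from 10.5 kcal/mol to 5.8 kcal/mol. The unsubstituted carbon to carbonyl carbon path is favoured over the substituted carbon to carbonyl carbon path, of the paths computed.

What do the two transition states look like, then? Where do they stand on the way from the separate molecules to the ring? The transition state is early in both paths. Which of the two new bonds has come further on each path? C3-C6 is further along than C9-C5 at the transition state of the unsubstituted carbon to carbonyl carbon path, and at the transition state of the substituted carbon to carbonyl carbon path, C3-C5 is further along than C9-C6.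

And how is charge spread over the four ring carbons? Start at the carbonyl carbon: the charge on C3 at the transition state of the substituted carbon to carbonyl carbon path, 0.28 e, and that at the transition state of the unsubstituted carbon to carbonyl carbon path, 0.28 e, are about the same. The difluorinated carbon shows a charge of 0.36 e on C9 at the transition state of the unsubstituted carbon to carbonyl carbon path, set against a charge of 0.38 e on C9 at the transition state of the substituted carbon to carbonyl carbon path. The hydrogen-bearing carbon shows a charge of -0.18 e on C6 at the transition state of the unsubstituted carbon to carbonyl carbon path, set against a charge of -0.13 e on C6 at the transition state of the substituted carbon to carbonyl carbon path. The furan-bearing carbon shows a charge of 0.03 e on C5 at the transition state of the unsubstituted carbon to carbonyl carbon path, set against a charge of 0.00 e on C5 at the transition state of the substituted carbon to carbonyl carbon path.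

Set beside the barriers above, the barrier in electronic energy above the separated molecules at B3LYP-D3(BJ)/def2-SVP in the gas phase on the substituted carbon to carbonyl carbon path, 6.1 kcal/mol, is higher than that on the unsubstituted carbon to carbonyl carbon path, 0.1 kcal/mol.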